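`C[C-:8]([CH:4]=[CH2:5])[N+:6](c1ccncc1)=[CH2:9]`

I start with the drawing. C8 carries the formal negative charge, and it holds a methyl group, the vinyl group made of C4 and C5, and N6. N6 carries the formal positive charge. It holds a pyridine ring and is double-bonded to the methylene carbon C9. So the two open ends of this chain are C5 and C9.

I write the step down: `C[C-:8]([CH:4]=[CH2:5])[N+:6](c1ccncc1)=[CH2:9]>>C[C:8]1=[CH:4][CH2:5][CH2:9][N:6]1c1ccncc1`.

As drawn, from left to right, this step is a 1,5-electrocyclisation of a C-vinyl azomethine ylide.

Now I read what changes. C9-C5 is the new bond. C8-C4 rises to a double bond. C4-C5 drops to a single bond. N6-C9 drops to a single bond. The product holds a five-membered ring with one nitrogen in it. Its members are C8, C4, C5, C9 and N6. The methyl group stays on C8, the pyridine ring stays on N6, and both formal charges are gone.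

That settles the connectivity. Three questions remain open. How high is the saddle point above the reactant? Is "the barrier" one number or several? Where does the product end up?

I fix my convention now: unless something else is named, barriers are counted from the reactant at its lowest located minimum and given in electronic energy, in the gas phase, at ωB97M-V/def2-TZVP//B3LYP-D3(BJ)/def2-SVP.

I begin with the bare electronic energy, where the calculation finds a 9.3 kcal/mol barrier in electronic energy above the reactant at its lowest located minimum at ωB97M-V/def2-TZVP//B3LYP-D3(BJ)/def2-SVP in the gas phase.

I take the zero-point energy next. With it I write a 9.4 kcal/mol barrier in electronic energy with zero-point energy above the reactant at its lowest located minimum at ωB97M-V/def2-TZVP//B3LYP-D3(BJ)/def2-SVP in the gas phase.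

Enthalpy is my next kind of energy. Here I have an 8.8 kcal/mol barrier in enthalpy above the reactant at its lowest located minimum at ωB97M-V/def2-TZVP//B3LYP-D3(BJ)/def2-SVP in the gas phase.

Now I turn to free energy. The free energy of activation is the gap in free energy between the transition state and the reactant it starts from. The computed value is a 10.5 kcal/mol barrier in free energy (harmonic, 1 atm) above the reactant at its lowest located minimum at ωB97M-V/def2-TZVP//B3LYP-D3(BJ)/def2-SVP in the gas phase.

I go on to the treatment of the low modes. This step has a 10.1 kcal/mol barrier in free energy (low modes after Grimme, 1 atm) above the reactant at its lowest located minimum at ωB97M-V/def2-TZVP//B3LYP-D3(BJ)/def2-SVP in the gas phase.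

The standard state is the last thing I vary. For the harmonic treatment I note a 10.5 kcal/mol barrier in free energy (harmonic, 1 M) above the reactant at its lowest located minimum at ωB97M-V/def2-TZVP//B3LYP-D3(BJ)/def2-SVP in the gas phase. For the treatment after Grimme I note a 10.1 kcal/mol barrier in free energy (low modes after Grimme, 1 M) above the reactant at its lowest located minimum at ωB97M-V/def2-TZVP//B3LYP-D3(BJ)/def2-SVP in the gas phase.

That leaves the end of the path. The step has a reaction energy that comes to -55.6 kcal/mol in electronic energy between the minima at the two ends of the path at ωB97M-V/def2-TZVP//B3LYP-D3(BJ)/def2-SVP in the gas phase. The calculation also gives a reaction energy that comes to -49.9 kcal/mol in electronic energy between the minima at the two ends of the path at B3LYP-D3(BJ)/def2-SVP in the gas phase.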